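`CCC[C:3]1=[CH:8][C:6](=O)[C@H:2]1OC`

C6-C2 has to break in this step, `CCC[C:3]1=[CH:8][C:6](=O)[C@H:2]1OC>>CCC/[C:3]([CH:8]=[C:6]=O)=[CH:2]/OC`. Now compare the two sides. C8-C3 drops to a single bond. C3-C2 rises to a double bond, and C6-C8 rises to a double bond as well. The reactant carries a ring of four atoms, and the product has none. As drawn, from left to right, this step is an electrocyclic ring opening of a cyclobutenone to a vinylketene.

Who sits on the reacting atoms? C3 carries the propyl chain, C2 carries the methoxy group and a hydrogen, C8 carries a hydrogen, and C6 carries the carbonyl oxygen.

One convention before we go on: by bond order is meant the Wiberg bond order in the IAO basis, by charge the IAO charge, at B3LYP-D3(BJ)/def2-SVP. Now you can put the open questions. How stretched is C6-C2 at the top of the path? How far have the neighbouring bonds shifted there? Does charge move between the two carbons that part? And what does the whole change cost?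

Start with the breaking bond. The path starts with C6-C2 at 1.57 Å at the reactant end of the path and reaches C6-C2 at 2.10 Å at the transition state. That same bond shows a C6-C2 bond order of 0.41, and C6-C2 has covered 58% of the way to its product bond order.

What about its neighbours at this point? The optimised structure has a C6-C8 bond order of 1.34, a C3-C2 bond order of 1.29 and a C8-C3 bond order of 1.39.

Does charge shift as the bond parts? Compare each atom along the path. The calculation has C6 with a charge of 0.36 e at the reactant end of the path and C6 with a charge of 0.41 e at the transition state. At the other end of the bond, you find C2 with a charge of 0.04 e at the reactant end of the path and C2 with a charge of -0.04 e at the transition state.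

Where does the transition state lie between reactant and product? The transition state is central, and along the path the bonds change in one stage.

Now the cost, for which you need the convention: the level is B3LYP-D3(BJ)/def2-TZVP//B3LYP-D3(BJ)/def2-SVP in the gas phase, the energies are given in electronic energy and a barrier is counted from the minimum at the reactant end of the path, unless something else is named. How high is the climb? The calculation gives a 32.2 kcal/mol barrier in electronic energy above the minimum at the reactant end of the path at B3LYP-D3(BJ)/def2-TZVP//B3LYP-D3(BJ)/def2-SVP in the gas phase. And where does the step end? It closes with a reaction energy of -9.4 kcal/mol in electronic energy between the minima at the two ends of the path at B3LYP-D3(BJ)/def2-TZVP//B3LYP-D3(BJ)/def2-SVP in the gas phase.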